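`COC[C:9]([C-:7](C#N)[N+:4](c1ccccc1)=[CH2:8])=[O:3]`

One bond has to be made in this step, C8-O3, and the reaction as drawn is `COC[C:9]([C-:7](C#N)[N+:4](c1ccccc1)=[CH2:8])=[O:3]>>COC[C:9]1=[C:7](C#N)[N:4](c2ccccc2)[CH2:8][O:3]1`. Around that new bond the drawing rearranges three others. N4-C8 drops to a single bond, C9-O3 drops to a single bond, and C7-C9 rises to a double bond. The reactant carries formal charges on N4 and C7, and the product is drawn without any. The product has a five-membered ring, with the phenyl group still on N4 and the cyano group still on C7. As drawn, from left to right, this step is a ring closure of an acyl azomethine ylide to a 4-oxazoline.

How high is the saddle point between these two structures? The saddle point and the minima on both sides were optimised at B3LYP-D3(BJ)/def2-SVP, and every other level in this text is a single point on those geometries. Unless the sentence names something else, read every energy as electronic energy at B3LYP-D3(BJ)/def2-SVP in the gas phase and every barrier as measured from the reactant at its lowest located minimum. For the closure of the ring the calculation gives a 6.2 kcal/mol barrier in electronic energy above the reactant at its lowest located minimum at B3LYP-D3(BJ)/def2-SVP in the gas phase.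

And where does the product lie relative to the reactant? This step comes with a -7.6 kcal/mol reaction energy in electronic energy between the reactant and the product, each at its lowest located minimum at B3LYP-D3(BJ)/def2-SVP in the gas phase.

Two questions stay open. How far does the barrier depend on the level, and how far does the reaction energy?

Take the basis set alone first. The first single point keeps the functional, changes the basis set and returns a 6.4 kcal/mol barrier in electronic energy above the reactant at its lowest located minimum at B3LYP-D3(BJ)/def2-TZVP//B3LYP-D3(BJ)/def2-SVP in the gas phase. For the product it returns a -6.2 kcal/mol reaction energy in electronic energy between the reactant and the product, each at its lowest located minimum at B3LYP-D3(BJ)/def2-TZVP//B3LYP-D3(BJ)/def2-SVP in the gas phase. From B3LYP-D3(BJ)/def2-SVP to B3LYP-D3(BJ)/def2-TZVP//B3LYP-D3(BJ)/def2-SVP the barrier, counted from the reactant at its lowest located minimum, moves by 0.2 kcal/mol: the two values count as about the same; both barriers are in electronic energy in the gas phase.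

What does another functional give on that basis set? The second single point keeps the basis set of the first and replaces the functional, and it returns a 7.7 kcal/mol barrier in electronic energy above the reactant at its lowest located minimum at M06-2X/def2-TZVP//B3LYP-D3(BJ)/def2-SVP in the gas phase. The energy of the whole step now comes out as a -11.3 kcal/mol reaction energy in electronic energy between the reactant and the product, each at its lowest located minimum at M06-2X/def2-TZVP//B3LYP-D3(BJ)/def2-SVP in the gas phase. From B3LYP-D3(BJ)/def2-SVP to M06-2X/def2-TZVP//B3LYP-D3(BJ)/def2-SVP the barrier, counted from the reactant at its lowest located minimum, rises by 1.5 kcal/mol; both barriers are in electronic energy in the gas phase.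

One level remains, and it pairs a third functional with the basis set on which the geometries were found. Here the saddle point stands at a 6.2 kcal/mol barrier in electronic energy above the reactant at its lowest located minimum at ωB97X-D/def2-SVP//B3LYP-D3(BJ)/def2-SVP in the gas phase. The product, in turn, comes with a -12.1 kcal/mol reaction energy in electronic energy between the reactant and the product, each at its lowest located minimum at ωB97X-D/def2-SVP//B3LYP-D3(BJ)/def2-SVP in the gas phase. From B3LYP-D3(BJ)/def2-SVP to ωB97X-D/def2-SVP//B3LYP-D3(BJ)/def2-SVP the barrier, counted from the reactant at its lowest located minimum, moves by 0.0 kcal/mol: the two values count as about the same; both barriers are in electronic energy in the gas phase.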